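Which atoms change in this step, and what is attached to them?

Start with the groups on the reacting atoms in `C[n:2]1[n:7][c:3](-c2ccco2)[o:8][c:9]1=O>>C[N-:2][N+:7]#[C:3]c1ccco1.O=[C:9]=[O:8]`: a methyl group sits on N2, a furan ring sits on C3, and C9 carries a carbonyl oxygen outside the ring. The step drawn here, read from left to right, is a loss of carbon dioxide from a 1,3,4-oxadiazol-2(3H)-one to a nitrile imine.

The reactant, `C[n:2]1[n:7][c:3](-c2ccco2)[o:8][c:9]1=O`, is a neutral molecule with a five-membered ring of two nitrogens, two carbons and one oxygen. Going round that ring, the atoms run N2, N7, C3, O8, C9 and back to N2.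

The product side holds two molecules. The first, `C[N-:2][N+:7]#[C:3]c1ccco1`, is an open chain of N2, N7 and C3, with a formal negative charge on N2 and a formal positive charge on N7. The second, `O=[C:9]=[O:8]`, is carbon dioxide, built from C9, O8 and the carbonyl oxygen.

No pair of atoms that stood apart in the reactant is joined on the product side. Two bonds break: C3-O8 and N2-C9. C3-N7 is drawn double in the ring and triple in the open chain. C9-O8 rises to a double bond.

Both levels are run on one set of geometries, from B3LYP-D3(BJ)/def2-SVP; the energies are electronic, in the gas phase; reaction energies are differences between the separate, relaxed molecules of the two sides. This step's reaction energy reads 45.4 kcal/mol at B3LYP-D3(BJ)/def2-SVP and 38.0 kcal/mol at B3LYP-D3(BJ)/def2-TZVP: a shift of -7.4 kcal/mol. Within the class, over 111 counted steps, the median shift is -7.5 kcal/mol and eight of ten fall between -7.9 kcal/mol and -6.9 kcal/mol; this step is among those counted and lies inside that span. With a further step of this class in hand, take 7.5 kcal/mol off its reaction energy at B3LYP-D3(BJ)/def2-SVP to estimate the one at B3LYP-D3(BJ)/def2-TZVP, with a margin of 0.6 kcal/mol (how far that span reaches from its median); the margin tells how well the one level can stand in for the other in this class, not how accurate either is. This step by the rule: 45.4 kcal/mol less 7.5 kcal/mol comes to 37.9 kcal/mol; the value computed at B3LYP-D3(BJ)/def2-TZVP is 38.0 kcal/mol; the difference, 0.1 kcal/mol, is inside the margin.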